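Start with the groups on the reacting atoms as you read this step: `N/N=[C:1](/N)[O:5]/[C:4](N)=[N:8]/N>>N/N=[C:1](/N)[N:8](N)[C:4](N)=[O:5]`. In this step, as in every member of its class, a carbon-nitrogen bond forms, a carbon-oxygen bond breaks, a carbon-oxygen single bond becomes a double bond and a carbon-nitrogen double bond becomes a single bond; the members are steps that start from one molecule, all from two public data sets and recomputed here. For the class it counts which bonds change and which of them share an atom, nothing else in the molecule; no member has more than 9 non-hydrogen atoms.

What sits on the two carbons of the reactant? C1 carries an amino group, a double bond to a nitrogen that bears an amino group of its own, and a single bond to O5. And C4? It carries the same kinds of group: an amino group, a single bond to O5, and a double bond to N8, and N8 in turn holds one amino group. O5 is the bridge between these two carbons, an oxygen with two single bonds. The reactant is an open chain, and you find no formal charge drawn on any of its atoms. Which bonds change? C1-N8 forms and C1-O5 breaks, which leaves O5 bonded to C4 alone. C4-O5 rises to a double bond and C4-N8 drops to a single bond. At the saddle point the reacting atoms C1, O5, C4 and N8 form a ring of four atoms. What is new in the product? N8 now bears three single bonds, to C1, to C4 and to its amino group, and O5 is a carbonyl oxygen on C4.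

On geometries from B3LYP-D3(BJ)/def2-SVP throughout: electronic energies in the gas phase, with barriers from the minimum at the reactant end of the path. This step's barrier reads 32.7 kcal/mol at B3LYP/def2-SVP and 31.6 kcal/mol at B3LYP-D3(BJ)/def2-SVP, a move by -1.1 kcal/mol. In its class, 50 steps computed alike, the same change comes to -0.5 kcal/mol in the median and to between -1.0 kcal/mol and -0.1 kcal/mol in eight of ten: this step lies under the lower end of that span. A small median move, -0.5 kcal/mol: the allowance is what to mind; what carries over to a next step computed alike is the barrier at B3LYP/def2-SVP plus the class's median, with an allowance of 0.5 kcal/mol, as an estimate of the barrier at B3LYP-D3(BJ)/def2-SVP: of the steps counted, eight of ten or more bear that out. This step's own barriers, 32.7 kcal/mol at B3LYP/def2-SVP and 31.6 kcal/mol at B3LYP-D3(BJ)/def2-SVP, differ by 1.1 kcal/mol; the sum with the median, 32.2 kcal/mol, is 0.6 kcal/mol off, outside the allowance. This step is one of the 50 steps counted.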